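In `Br[C:9]([CH:2]=[CH2:3])=[CH2:5].COC[CH:8]=[O:6]>>COC[C@@H:8]1[CH2:3][CH:2]=[C:9](Br)[CH2:5][O:6]1` two bonds form, C3-C8 and C5-O6, and none breaks. As drawn, a bromine-bearing butadiene meets the carbonyl group of an aldehyde that carries a methoxymethyl group, and the product is a six-membered ring with one oxygen atom and one carbon-carbon double bond. The transition state is exo, with a ring of six reacting atoms. For the diene and the aldehyde, at the reactant end of the path the two partners lie side by side in one complex.

The Wiberg bond orders (IAO basis, at B3LYP-D3(BJ)/def2-SVP) of the bonds that change, each at the reactant end of the path, at the transition state and at the product end: C3-C8 0.01, 0.45, 0.99; C5-O6 0.01, 0.36, 0.97; C2-C9 1.08, 1.39, 1.87; C3-C2 1.90, 1.43, 1.02; C9-C5 1.88, 1.46, 1.01; C8-O6 1.93, 1.45, 0.95. The synchronicity at the transition state is 0.91: it is counted only over the bonds that form or break (C3-C8 and C5-O6), not over those that only change their order, and 1 would mean that all of them have gone through the same share of their change in bond order. C3-C8 makes up 59% of the stretching of the two forming bonds in the transition state's imaginary mode (543i cm-1): the largest share.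

Again reactant end, transition state, product end of the path: the labelled atoms' IAO charges, at B3LYP-D3(BJ)/def2-SVP, in e: C3 -0.27, -0.28, -0.25; C2 -0.13, -0.09, -0.15; C9 -0.04, -0.08, -0.08; C5 -0.29, -0.13, -0.04; C8 0.28, 0.16, 0.11; O6 -0.38, -0.44, -0.39. C8 is the carbonyl carbon of the aldehyde, placed between O6 and the methylene group that bears the methoxy oxygen; on the way to the transition state C8 has become more negative by 0.12 e: the largest such shift among the labelled atoms. C5 is the terminal methylene carbon of the diene next to C9, the carbon that bears bromine, and in the product it is the ring methylene bonded to O6; among the labelled atoms C5 has become more positive by 0.16 e on the way to the transition state, more than any other. Reactant end of the path, transition state, product end: in that order, the sum of the Wiberg orders of the changing bonds that end at one atom: C8 (C3-C8 and C8-O6): 1.94, 1.90, 1.94, all three within 0.10 of each other; C5 (C5-O6 and C9-C5): 1.89, 1.82, 1.98, the transition state's neither the lowest nor the highest of the three by as much as 0.10.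

For the ring closure between the bromodiene and the carbonyl group, the calculation gives a barrier in electronic energy above the separated molecules at ωB97M-V/def2-TZVP//B3LYP-D3(BJ)/def2-SVP in the gas phase that comes to 25.5 kcal/mol.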